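`C/[C:3](=[CH:1]/[C:7](c1ccc(C(F)(F)F)cc1)=[O:8])[O:4][CH:5]=O`

As drawn, the reactant carries a formyl group on O4, and C5 is the formyl carbon of that group. O4 is attached to C3, which also bears a methyl group and is double-bonded to C1. C1 is joined to C7, and C7 bears the ketone oxygen O8 and a benzene ring with a trifluoromethyl group in the para position. The step as drawn is `C/[C:3](=[CH:1]/[C:7](c1ccc(C(F)(F)F)cc1)=[O:8])[O:4][CH:5]=O>>C[C:3](/[CH:1]=[C:7](/c1ccc(C(F)(F)F)cc1)[O:8][CH:5]=O)=[O:4]`. O8-C5 forms and O4-C5 breaks. O8-C7 drops to a single bond and C7-C1 rises to a double bond. C1-C3 drops to a single bond and C3-O4 rises to a double bond. As drawn, from left to right, this step is a 1,5-shift of an acyl group between the two oxygens of an enol ester of a 1,3-dicarbonyl compound.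

From the structures alone, one would expect O8 to swing toward C5 within a cyclic arrangement. The forecaster reasoned that this ring would let the two oxygens push and pull in the same motion, so no charged intermediate should build up. It concluded that a single transition state should carry the whole change. The forecaster argued that acyl transfer should run by addition to the carbonyl before the leaving oxygen departs, so O8-C5 should be ahead of O4-C5 at the transition state. The forecaster reasoned that the aryl ring would stay conjugated at both ends, so the two ends should lie close in energy and the transition state should sit midway. The forecaster thought that the small formyl carbon should be easy for O8 to attack. It also reasoned that the electron-poor aryl ring should weaken O8 as a nucleophile and raise the barrier somewhat.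

What follows is electronic energy at B3LYP-D3(BJ)/def2-SVP in the gas phase wherever nothing else is named, with each barrier counted from the minimum at the reactant end of the path. The bond orders are of Wiberg's kind, in the IAO basis and the charges are IAO charges. The atoms to watch along the path are O8, C5 and O4. 3% into the stretch of the path in which the bonds change, the electronic energy at B3LYP-D3(BJ)/def2-SVP in the gas phase stands at 1.9 kcal/mol above the minimum at the reactant end of the path; O8-C5 is 2.33 Å long (bond order 0.07), O4-C5 is 1.39 Å long (0.94).

Where does the transition state lie? The transition state lies at 53% of the stretch of the path in which the bonds change. The blind forecast that the transition state would be central holds: judged by how far the bond changes have come, the transition state is central.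

How high is the saddle point? The calculation finds a barrier of 10.5 kcal/mol in electronic energy above the minimum at the reactant end of the path at B3LYP-D3(BJ)/def2-SVP in the gas phase. Beside it stands a barrier of 11.7 kcal/mol in electronic energy above the minimum at the reactant end of the path at ωB97M-V/def2-TZVP//B3LYP-D3(BJ)/def2-SVP in the gas phase. On the height of the saddle point, the blind forecast of 24.0 kcal/mol for the barrier in electronic energy above the minimum at the reactant end of the path at B3LYP-D3(BJ)/def2-SVP in the gas phase came out 13.5 kcal/mol too high.

Do O8-C5 and O4-C5 change together or one after the other? O8-C5 and O4-C5 are about equally far along at the transition state. O8-C5 is half changed at 52% of the stretch of the path in which the bonds change. O4-C5 is half changed at 54% of that stretch. Concerning the sequence, the blind forecast that O8-C5 would change before O4-C5 along the path stays open: the calculation does not settle it. As to the shape of the path, the forecast that the path would run in one stage holds: along the path the bonds change in one stage.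

O8-C5 and O4-C5 are again the bonds to read. 97% into the stretch of the path in which the bonds change, the electronic energy at B3LYP-D3(BJ)/def2-SVP in the gas phase stands at 2.3 kcal/mol above the minimum at the reactant end of the path; O8-C5 is 1.40 Å long (bond order 0.93), O4-C5 is 2.32 Å long (0.08). The computed balance of the step is a reaction energy in electronic energy between the minima at the two ends of the path at B3LYP-D3(BJ)/def2-SVP in the gas phase that comes to 0.4 kcal/mol.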